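The question is how high the barrier of this step lies and what its transition state looks like. The forecaster could see the structures and the bonds that change, and it could see no number of the calculation. The step as drawn is `[C@@H]1([C@@H]([C@H](O[C@H]2[C@@H]1[C@@H]2[NH2+:11][C@@:10]([O-:6])(OC(C)(C)C)Oc1ccccc1)CO)O)O.c1c[nH:3][c:5](=[O:9])cc1>>C(C)(O[C@:10]([NH:11][C@H]1[C@H]2[C@@H]1O[C@@H]([C@H]([C@@H]2O)O)CO)(Oc1ccccc1)[OH:6])(C)C.[OH:9][c:5]1cccc[n:3]1`. In kind, the step is a proton relay through 2-pyridone which converts a zwitterionic tetrahedral adduct into the neutral one.

In the substrate, C10 bears O6 and N11, and it also carries a tert-butoxy group and a phenoxy group. O6 has a formal negative charge, while N11 has a formal positive charge and bears the proton H11. In the pyridone, N3 bears H3 and C5 bears O9. Two bonds form, O6-H3 and H11-O9, and two break, N11-H11 and N3-H3. O9-C5 falls to a single bond. In the products both formal charges are gone, with the former H3 on O6 and the former H11 on O9.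

The forecaster pictured the pyridone bridging the two charged sites of the substrate. The forecaster reasoned that separated charges on O6 and N11 would be very costly with nothing to screen them. The forecaster concluded that collapsing them to a neutral species should be strongly downhill. The forecaster inferred that such a step should face a barrier set mainly by compressing the cyclic array and stretching the bonds to the two protons. The forecaster judged that O6 would be by far the strongest base present and that the pyridone's nitrogen-hydrogen bond would be fairly acidic. N3-H3 should therefore be well stretched at the saddle point. The forecaster assumed that O9 would become strongly basic only once N3 had lost its proton. H11 should therefore stay mostly on N11 in the transition structure, and H11-O9 should remain a short contact and no true bond.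

Now the calculation. The structures and energies stem from OrbMol v2, which is a neural network potential. Throughout, the zero is the minimum on the reactant side, in gas-phase electronic energy, except where stated; at the reactant end the molecules lie together as a single complex. For this step the calculation shows a barrier that comes to 5.0 kcal/mol. The blind guess of 3.0 kcal/mol for the barrier was 2.0 kcal/mol too low. Next comes a reaction energy of -3.0 kcal/mol between the minima at either end, where the products lie together as one complex. The path was followed from one initial conformer.

The geometries answer the second part of the question. The reactants have N11-H11 at 1.05 Å in the path's first minimum and N3-H3 measuring 1.04 Å at the path's start. Around H3, the saddle point shows N3-H3 measuring 1.14 Å in the transition structure. The forecast of 1.30 Å for N3-H3 proved 0.16 Å too long. The same proton has O6 as its partner, and the saddle point holds O6-H3 measuring 1.38 Å in the transition state, while the product holds O6-H3 measuring 1.00 Å at the product end of the path.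

GFN2-xTB gave the Wiberg bond orders. Around H3, the saddle point has a bond order of 0.62 for N3-H3 at the saddle point and a bond order of 0.26 for O6-H3. Around H11, it has a bond order of 0.37 for N11-H11 and a bond order of 0.49 for H11-O9. The two bonds to the oxygens O6 and O9 appear with a bond order of 1.19 for C10-O6 and a bond order of 1.31 for O9-C5.

The lengths around H11 remain. The optimised transition state has an N11-H11 distance of 1.34 Å at the transition state. The product carries an H11-O9 length of 1.00 Å at the product end of the path, and the transition state carries H11-O9 at 1.17 Å at the transition state. The guess of 1.45 Å for H11-O9 was 0.28 Å too long. The potential imitates ωB97M-V/def2-TZVPD. A shift fitted to DFT on similar steps lowered the energy of the saddle point by three tenths of a kcal/mol.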